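`Br/[CH:4]=[CH:9]/[CH:8]=[CH2:7].O=C1OC[CH:6]=[CH:5]1`

Both dienes carry one group on the terminal carbon C4: bromine in the bromo member, `[CH2:7]=[CH:8]/[CH:9]=[CH:4]/Br`, and a methyl group in the methyl member, `[CH2:7]=[CH:8]/[CH:9]=[CH:4]/C`. The other terminal carbon, C7, is a bare methylene end, and the inner carbons C8 and C9 carry only hydrogen. The partner in both members is the five-membered lactone `O=C1[CH:5]=[CH:6]CO1`, in which C5 stands next to the carbonyl and C6 stands next to the ring methylene.

Which bonds change? Two bonds form in the same step: C7-C6 forms at the bare end and C4-C5 forms at the substituted end. C6-C5 drops to a single bond, as do C7-C8 and C9-C4, while C8-C9 rises to a double bond. The group that varies therefore sits on an atom that gains a bond. In both members the transition state is endo, and its reacting atoms form a ring of six atoms.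

What should that group do to the barrier? One would expect a methyl group on C4 to raise the filled frontier orbital of the diene and to strengthen its interaction with the empty orbital of the lactone. The forecaster reasoned that bromine would lower that orbital by inductive withdrawal and weaken the interaction. It reasoned that the approach of bromine to the lactone would add a repulsive contact with the ring and its carbonyl oxygen. The forecaster concluded that the methyl member would have the lower barrier. The forecaster guessed a size for the gap as well.

For the energies that come next, energies are given in electronic energy at ωB97M-V/def2-TZVP//B3LYP-D3(BJ)/def2-SVP in the gas phase, unless something else is named, and a barrier is counted from the separated molecules. The blind forecast that the methyl member would have the lower barrier holds: the barrier in electronic energy above the separated molecules at ωB97M-V/def2-TZVP//B3LYP-D3(BJ)/def2-SVP in the gas phase for the bromo member, 21.1 kcal/mol, is higher than that for the methyl member, 19.1 kcal/mol. The size comes next: the barrier in electronic energy above the separated molecules at ωB97M-V/def2-TZVP//B3LYP-D3(BJ)/def2-SVP in the gas phase of the bromo member lies 2.0 kcal/mol above that of the methyl member. The blind forecast of 1.5 kcal/mol for the gap by which the methyl member would lie below the other, both barriers taken in electronic energy above the separated molecules at ωB97M-V/def2-TZVP//B3LYP-D3(BJ)/def2-SVP in the gas phase, came out 0.5 kcal/mol too small, which counts as a hit.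

What do the two forming bonds do at each transition state? For these bonds, bond orders are Wiberg bond orders in the IAO basis, at B3LYP-D3(BJ)/def2-SVP. Which of C4-C5 and C7-C6 has come further in the methyl member? At the transition state of the methyl member, C4-C5 is less advanced than C7-C6. And in the bromo member? C7-C6 is further along than C4-C5 at the transition state of the bromo member. Side by side, the two members are about the same in the mean share of their change in bond order that the two forming bonds have made, the share of its change in bond order that C7-C6 has made, the share of its change in bond order that C4-C5 has made and the synchronicity, all at the transition state. As for the place along the path, the transition state is early in both members.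

Where does the step end? The reaction energy in electronic energy between the separate, relaxed molecules of the two sides at ωB97M-V/def2-TZVP//B3LYP-D3(BJ)/def2-SVP in the gas phase for the bromo member, -42.0 kcal/mol, is lower than that for the methyl member, -39.8 kcal/mol.

And the barriers at the level of the geometries? The barrier in electronic energy above the separated molecules at B3LYP-D3(BJ)/def2-SVP in the gas phase for the bromo member, 13.9 kcal/mol, is higher than that for the methyl member, 11.6 kcal/mol.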